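`O=c1o[cH:3][cH:5][cH:4][c:1]1C(F)(F)F.CC(C)(C)[C:8]#[CH:7]`

The bonds to make, C1-C8 and C3-C7, and the bonds whose order changes can all be read off the drawing: `O=c1o[cH:3][cH:5][cH:4][c:1]1C(F)(F)F.CC(C)(C)[C:8]#[CH:7]>>CC(C)(C)[C:8]1=[CH:7][C@H:3]2OC(=O)[C@:1]1(C(F)(F)F)[CH:4]=[CH:5]2`. The step drawn here, read from left to right, is a Diels-Alder reaction of a 2-pyrone with an alkyne. The pyrone is a six-membered ring of five carbons and one oxygen, with a carbonyl group in the ring. Going round from the ring oxygen, the atoms are C3, C5, C4, C1 and the carbonyl carbon, which closes back onto the oxygen. C3 carries a hydrogen and the ring oxygen. C5 and C4 each carry a hydrogen. C1 carries the trifluoromethyl group and stands next to the carbonyl carbon. As drawn, the ring holds two carbon-carbon double bonds, C1-C4 and C5-C3, joined by the single bond C4-C5. These four carbons are the diene, with C1 and C3 at its ends. The partner is a terminal alkyne: C7 carries a hydrogen, C8 carries a tert-butyl group, and C8-C7 is a triple bond. C1-C8 forms at the diene end that bears the trifluoromethyl group, and C3-C7 forms at the end that bears the ring oxygen. In the same step, C1-C4 drops to a single bond, C5-C3 drops to a single bond, and C4-C5 rises to a double bond. C8-C7 drops to a double bond. No bond breaks in this step. The product is a bicyclic lactone: a new two-carbon bridge of C7 and C8 spans C1 and C3 of the old ring. C1 now bears the trifluoromethyl group, the carbonyl carbon, C4 and C8; C3 bears its hydrogen, the ring oxygen, C5 and C7. Both barriers count from the separated molecules, at B3LYP-D3(BJ)/def2-SVP in the gas phase, with geometries and harmonic frequencies of that level; in this class two molecules meet at the saddle point. Zero-point energy is what a molecule's vibrations keep at absolute zero; a barrier takes in its change from starting point to saddle point. The barrier goes from 18.9 kcal/mol in electronic energy to 19.6 kcal/mol with zero-point energy: by +0.7 kcal/mol. Over 157 counted reactions of the class: a median of +0.7 kcal/mol, +0.5 kcal/mol to +1.0 kcal/mol for four in five. Among these reactions a correction of +0.7 kcal/mol brought the electronic barrier to the one with zero-point energy, within a margin of 0.3 kcal/mol, in at least four cases in five. 18.9 kcal/mol plus 0.7 kcal/mol makes 19.6 kcal/mol; computed: 19.6 kcal/mol; the gap, 0.0 kcal/mol, lies inside the margin. B3LYP-D3(BJ)/def2-SVP puts this step's electronic barrier too low: on the same geometries ωB97M-V/def2-TZVP gives 26.0 kcal/mol.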